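For the step `c1ccc(C/[CH:5]=[CH:4]\[O:6][CH2:1][C:7]#[CH:9])cc1>>c1ccc(C[C@@H:5]([CH:9]=[C:7]=[CH2:1])[CH:4]=[O:6])cc1`, how high is the barrier, how long are the bonds that form and break at the transition state, and where on the path does that transition state lie?

On seeing the two structures, the forecaster thought of one cyclic shift across six atoms, with no intermediate along the way. As drawn, from left to right, this step is a propargyl Claisen-type [3,3]-sigmatropic rearrangement to an allene.

Reading the drawing atom by atom, C5 bears the benzyl group and is double-bonded to C4, C4 carries O6, O6 is joined to the methylene carbon C1, C1 is joined to C7, and C7 is triple-bonded to the terminal carbon C9. In the product, C5 holds the benzyl group, the aldehyde carbon C4 and C9, the end of an allene running through C7 to C1. The drawing therefore asks for these changes: the new bond C5-C9 forms, O6-C1 breaks, C4-O6 rises to a double bond, C1-C7 rises to a double bond, C5-C4 drops to a single bond, and C7-C9 drops to a double bond.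

The forecaster argued that the lone pair of the ether oxygen would weaken the breaking bond. It reasoned that this weakening should keep the barrier within the range of unactivated, uncatalysed rearrangements of this kind. The forecaster judged the alkyne a slightly poorer partner than an alkene, and it expected the barrier near the upper end of that range. For the geometry, the forecaster pictured a rather synchronous transition state with both partial bonds stretched to comparable degrees. It expected C5-C9 to be the longer partial bond and O6-C1 the shorter, since the oxygen bond should start shorter and the oxygen lone pair should hold it together for longer. The forecaster concluded that the energy released on forming the carbonyl would pull the transition state only modestly toward the reactant side, and that its position should be central.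

The calculated structures come next. The transition state carries a single imaginary frequency of 513i cm-1, and the path has a single stage. C5-C9 makes up 39% of the stretching of the two forming and breaking bonds in the imaginary mode, and O6-C1 makes up 61% of the stretching of the two forming and breaking bonds in the imaginary mode.

Take the bond that breaks. The path opens with an O6-C1 distance of 1.42 Å at the reactant end of the path, and the transition state has an O6-C1 distance of 1.82 Å at the transition state. The forecast of 1.92 Å for O6-C1 was 0.10 Å too long, which counts as a hit.

Now the bond that forms. The path closes with a C5-C9 distance of 1.52 Å at the product end of the path, and the transition state has a C5-C9 distance of 2.26 Å at the transition state. The forecast of 2.22 Å for C5-C9 was 0.04 Å too short, which counts as a hit.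

How far have the bonds come at that point? Bond orders are Wiberg bond orders in the IAO basis and charges are IAO charges, at B3LYP-D3(BJ)/def2-SVP. The two reacting bonds appear as C5-C9 with a bond order of 0.30 at the transition state and O6-C1 with a bond order of 0.51. Elsewhere in the ring the structure has C4-O6 with a bond order of 1.34 and C1-C7 with a bond order of 1.36. Beside them stand C5-C4 with a bond order of 1.50 and C7-C9 with a bond order of 2.46. C5-C9 has made 30% of its change in bond order, and O6-C1 has made 46% of its change in bond order. The two forming and breaking bonds have made 38% of their change in bond order on average. The blind forecast that the transition state would be central does not hold: the saddle point is early.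

The charges on the atoms of the two reacting bonds come next. The path opens with O6 with a charge of -0.34 e at the reactant end of the path and reaches the transition state with O6 with a charge of -0.40 e at the transition state. Its partner in the breaking bond starts as C1 with a charge of -0.05 e at the reactant end of the path and appears as C1 with a charge of -0.13 e at the transition state. On the new bond, the path opens with C5 with a charge of -0.18 e at the reactant end of the path and reaches C5 with a charge of -0.14 e at the transition state. The terminal carbon starts as C9 with a charge of -0.21 e at the reactant end of the path and appears as C9 with a charge of -0.17 e at the transition state.

That leaves the energy of the step. Barriers are counted from the minimum at the reactant end of the path; unless something else is named they are given in electronic energy, in the gas phase, at ωB97M-V/def2-TZVP//B3LYP-D3(BJ)/def2-SVP. Overall the step comes with a reaction energy in electronic energy between the minima at the two ends of the path at ωB97M-V/def2-TZVP//B3LYP-D3(BJ)/def2-SVP in the gas phase that comes to -23.0 kcal/mol. A continuum medium enters in two cases. Going from the gas phase to the SMD (solvation model based on density) continuum model of toluene at B3LYP-D3(BJ)/def2-SVP, in electronic energy, moves the barrier, counted from the reactant at its lowest located minimum, by 0.1 kcal/mol, which counts as about the same. Going from the gas phase to the SMD (solvation model based on density) continuum model of acetonitrile at B3LYP-D3(BJ)/def2-SVP, in electronic energy, moves the barrier, counted from the reactant at its lowest located minimum, by 0.5 kcal/mol, which counts as about the same. On the height of the climb itself, keeping the structures of the saddle point and of the minima on both sides as B3LYP-D3(BJ)/def2-SVP gave them, the barrier in electronic energy above the minimum at the reactant end of the path in the gas phase is 27.4 kcal/mol at B3LYP-D3(BJ)/def2-SVP, 31.7 kcal/mol at M06-2X/6-311+G(d,p), 32.7 kcal/mol at M06-2X/def2-TZVP, 33.4 kcal/mol at ωB97X-D/def2-SVP and 31.8 kcal/mol at ωB97M-V/def2-TZVP. The blind forecast of 29.0 kcal/mol for the barrier in electronic energy above the minimum at the reactant end of the path at ωB97M-V/def2-TZVP//B3LYP-D3(BJ)/def2-SVP in the gas phase was 2.8 kcal/mol too low.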